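We begin with the ring of five atoms in which the bonds change, and we write the step on the board straight away: `CCC/[C:1](C)=[S+:5]/[O-:2].C1CC1[C:6]#[CH:8]>>CCC[C@:1]1(C)[S:5][O:2][CH:8]=[C:6]1C1CC1`. Reading round the product ring, we pass C1, S5, O2, C8 and C6, and C6 closes back onto C1. On the left, C1 carries a propyl group and a methyl group and is double-bonded to S5, which bears a formal plus charge, while O2 on S5 bears a formal minus charge. In the other molecule, C6 carries the cyclopropyl group and C8 is the end carbon with its hydrogen. As drawn, from left to right, this step is a 1,3-dipolar cycloaddition of a sulfine (a thiocarbonyl oxide) to an alkyne.

Two bonds form, C1-C6 and O2-C8. C1-S5 drops to a single bond. C6-C8 is a triple bond on the left and a double bond on the right. The drawn product carries no formal charges.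

Now we ask how high the barrier of this step is. We have one saddle point, and we can quote it in several ways. What number do we get for it? What happens to that number with the geometries fixed and the level changed? What does a continuum medium do to it? And where does the step end?

For a common footing we fix the convention: barriers are counted from the separated molecules; unless something else is named they are given in electronic energy, in the gas phase, at ωB97M-V/def2-TZVP//B3LYP-D3(BJ)/def2-SVP. The calculation gives the step a barrier of 26.8 kcal/mol in electronic energy above the separated molecules at ωB97M-V/def2-TZVP//B3LYP-D3(BJ)/def2-SVP in the gas phase.

Next we keep the structures untouched and change only how their energies are evaluated. With the saddle point and the minima on both sides kept as optimised at B3LYP-D3(BJ)/def2-SVP, the barrier in electronic energy above the separated molecules in the gas phase comes to 17.0 kcal/mol at B3LYP-D3(BJ)/def2-SVP, 25.0 kcal/mol at B3LYP-D3(BJ)/def2-TZVP, 19.8 kcal/mol at M06-2X/6-31G(d), 29.5 kcal/mol at ωB97X-D/def2-TZVP and 26.8 kcal/mol at ωB97M-V/def2-TZVP. We take the three shifts against the geometry's own level one at a time. First, set against B3LYP-D3(BJ)/def2-SVP, M06-2X/6-31G(d)//B3LYP-D3(BJ)/def2-SVP raises the barrier, counted from the separated molecules, by 2.8 kcal/mol, both in electronic energy in the gas phase. Then, set against B3LYP-D3(BJ)/def2-SVP, B3LYP-D3(BJ)/def2-TZVP//B3LYP-D3(BJ)/def2-SVP raises the barrier, counted from the separated molecules, by 8.0 kcal/mol, both in electronic energy in the gas phase. And on the third line of the board, set against B3LYP-D3(BJ)/def2-SVP, ωB97X-D/def2-TZVP//B3LYP-D3(BJ)/def2-SVP raises the barrier, counted from the separated molecules, by 12.5 kcal/mol, both in electronic energy in the gas phase.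

The last entries on the board are the continuum media, each with two models. Going from the gas phase to a conductor-like polarizable continuum model of acetonitrile at B3LYP-D3(BJ)/def2-SVP, in electronic energy, raises the barrier, counted from the separated molecules, by 3.3 kcal/mol. With the second model of that medium, going from the gas phase to the SMD (solvation model based on density) continuum model of acetonitrile at B3LYP-D3(BJ)/def2-SVP, in electronic energy, raises the barrier, counted from the separated molecules, by 3.3 kcal/mol. We turn to the other medium, and going from the gas phase to a conductor-like polarizable continuum model of toluene at B3LYP-D3(BJ)/def2-SVP, in electronic energy, raises the barrier, counted from the separated molecules, by 1.8 kcal/mol. With its second model, going from the gas phase to the SMD (solvation model based on density) continuum model of toluene at B3LYP-D3(BJ)/def2-SVP, in electronic energy, raises the barrier, counted from the separated molecules, by 2.3 kcal/mol.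

That leaves the end of the path, the closed ring of `CCC[C@]1(C)SOC=C1C1CC1`. We note a reaction energy in electronic energy between the minima at the two ends of the path at B3LYP-D3(BJ)/def2-SVP in the gas phase that comes to -50.7 kcal/mol. The step has a reaction energy in electronic energy between the minima at the two ends of the path at ωB97M-V/def2-TZVP//B3LYP-D3(BJ)/def2-SVP in the gas phase that comes to -41.6 kcal/mol.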